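`C#[C:8][C@@H:3](C)[NH:2][C:9](C)=O`

Four atoms make up the ring at the saddle point of this step: C3, N2, C9 and C8. Written out, the step is `C#[C:8][C@@H:3](C)[NH:2][C:9](C)=O>>[H]/[N:2]=[CH:3]/C.C#[C:8][C:9](C)=O`. On the left sits an amide. N2 carries the carbonyl carbon C9 on one side and C3 on the other, and C3 also holds a methyl group and the alkyne, attached through C8. On the right stand two molecules: a small imine, and a ketone with the alkyne on its carbonyl carbon. Reading across, the alkyne carbon C8 moves from C3 to C9: C9-C8 forms, C3-C8 breaks, N2-C9 breaks, and C3-N2 rises to a double bond. So one bond forms, two break, and one molecule comes apart into two.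

A bench chemist wants two things from this. How high is the climb to that ring, and how much does the figure depend on the level used? The saddle point and the minima on both sides were optimised at B3LYP-D3(BJ)/def2-SVP in gas phase, and every other level here is a single point on those structures.

Barriers are counted from the minimum at the reactant end of the path; unless something else is named they are given in electronic energy, in the gas phase, at B3LYP-D3(BJ)/def2-SVP. Getting the amide to the saddle point takes an 83.6 kcal/mol barrier in electronic energy above the minimum at the reactant end of the path at B3LYP-D3(BJ)/def2-SVP in the gas phase. For the whole step, the calculation gives a 29.1 kcal/mol reaction energy in electronic energy between the minima at the two ends of the path at B3LYP-D3(BJ)/def2-SVP in the gas phase.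

Start with the level that keeps the same basis set. The climb comes out as an 86.0 kcal/mol barrier in electronic energy above the minimum at the reactant end of the path at B3LYP/def2-SVP//B3LYP-D3(BJ)/def2-SVP in the gas phase. The whole step carries a 27.8 kcal/mol reaction energy in electronic energy between the minima at the two ends of the path at B3LYP/def2-SVP//B3LYP-D3(BJ)/def2-SVP in the gas phase. Going from B3LYP-D3(BJ)/def2-SVP to B3LYP/def2-SVP//B3LYP-D3(BJ)/def2-SVP, in electronic energy in the gas phase, raises the barrier, counted from the minimum at the reactant end of the path, by 2.4 kcal/mol.

Next on the list is a level with a different basis set. The amide now faces an 85.6 kcal/mol barrier in electronic energy above the minimum at the reactant end of the path at M06-2X/def2-TZVP//B3LYP-D3(BJ)/def2-SVP in the gas phase. From end to end, the step stands at a 30.2 kcal/mol reaction energy in electronic energy between the minima at the two ends of the path at M06-2X/def2-TZVP//B3LYP-D3(BJ)/def2-SVP in the gas phase. Going from B3LYP-D3(BJ)/def2-SVP to M06-2X/def2-TZVP//B3LYP-D3(BJ)/def2-SVP, in electronic energy in the gas phase, raises the barrier, counted from the minimum at the reactant end of the path, by 2.0 kcal/mol.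

Last comes a level that shares that basis set. Here the step shows an 84.2 kcal/mol barrier in electronic energy above the minimum at the reactant end of the path at ωB97M-V/def2-TZVP//B3LYP-D3(BJ)/def2-SVP in the gas phase. Taken from end to end, it comes with a 28.8 kcal/mol reaction energy in electronic energy between the minima at the two ends of the path at ωB97M-V/def2-TZVP//B3LYP-D3(BJ)/def2-SVP in the gas phase. Going from B3LYP-D3(BJ)/def2-SVP to ωB97M-V/def2-TZVP//B3LYP-D3(BJ)/def2-SVP, in electronic energy in the gas phase, moves the barrier, counted from the minimum at the reactant end of the path, by 0.6 kcal/mol, which counts as about the same.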